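In `C1CC1[N+:3](=[CH2:7])[O-:9].N#CC[CH:2]=[CH2:6]>>N#CC[C@H:2]1[O:9][N:3](C2CC2)[CH2:7][CH2:6]1` two bonds have to be made, C7-C6 and O9-C2, and no bond breaks as drawn. C7-N3 drops to a single bond, and C6-C2 drops to a single bond.

What does each molecule bring? The nitrone brings three atoms to the new ring: C7, a methylene end doubly bonded to N3; N3 itself, which bears the cyclopropyl group and a formal positive charge; and O9, singly bonded to N3 and bearing a formal negative charge. The alkene brings two: C6, its methylene end, and C2, which bears one hydrogen and the cyanomethyl group. The cyano group and the three-membered ring stay as drawn.

Which end of the alkene meets which end of the nitrone? The product settles that. C7 is joined to C6, the methylene end, and O9 is joined to C2, the carbon with the cyanomethyl group. Read round the product, the ring runs C2, O9, N3, C7, C6 and back to C2: five atoms, with oxygen next to nitrogen, an isoxazolidine.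

What else has changed in the product as drawn? N3 now has three single bonds, to O9, to C7 and to the cyclopropyl carbon, and O9 has two, to N3 and to C2, so the formal charges are gone. C2 has become a stereocentre, with four different groups on it: hydrogen, O9, C6 and the cyanomethyl group.

What shape does the transition state take? In the optimised structure the reacting atoms form a ring of five atoms, and the arrangement is endo. C7-C6 and O9-C2 form in the same step.

How high does that saddle point stand above the complex of the two molecules?

Each number in a solvent rests on single points at the gas-phase geometries, in electronic energy at B3LYP-D3(BJ)/def2-SVP, and is set against the gas phase; the barrier is counted from the complex of the two partners; up to 0.5 kcal/mol counts as about the same. For this step the calculation gives a barrier of 13.8 kcal/mol in the gas phase.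

In acetonitrile the conductor-like model raises the barrier by 1.0 kcal/mol and SMD raises it by 0.4 kcal/mol: the second counts as about the same as in the gas phase. In toluene the conductor-like model raises the barrier by 0.6 kcal/mol and SMD raises it by 0.1 kcal/mol: the second counts as about the same as in the gas phase. Between the two solvents in the conductor-like model the barrier differs by 0.4 kcal/mol, which counts as about the same.

By charge is meant the IAO charge. The labelled atoms are C2 and C6 of the alkene and N3, C7 and O9 of the nitrone; at them C7-C6 and O9-C2 form, and C7-N3 and C6-C2 each drop to a single bond. At the transition state the labelled atoms bear 0.30 e less charge, signs aside, than at the reactant end of the path. In every 100 steps computed alike whose labelled atoms bear over 0.10 e less charge, signs aside, at the transition state, acetonitrile in the conductor-like model lowers the barrier in 31, raises it in 33 and leaves it about the same in 36: this step belongs to the 33 with the higher barrier; in SMD acetonitrile leaves this step's barrier about the same.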